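Two bonds have to break in `N#Cc1ccc([C@@H:2]2[CH2:4][C@H:10]3[CH:3]=[CH:8][C@@H:7]2[CH:11]=[CH:6]3)cc1>>N#Cc1ccc([CH:2]=[CH2:4])cc1.[cH:10]1[cH:3][cH:8][cH:7][cH:11][cH:6]1`: C10-C4 and C7-C2. The drawing has nothing to make between atoms that stand apart. Each of the two bonds ties a bridgehead of the bicyclic frame to the two-carbon bridge: C10 holds on to C4, and C7 holds on to C2. C2 carries the ring with the cyano group, and C4 is a methylene carbon. On the right of the arrow, C2-C4 rises to a double bond. The two remaining bridges, C3 with C8 and C11 with C6, stay attached to the bridgeheads C10 and C7, and these six atoms make up the six-membered ring of benzene.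

The step drawn here, read from left to right, is a retro-Diels-Alder loss of an alkene from a bicyclooctadiene to an arene.

The saddle point and the minima on both sides were optimised at B3LYP-D3(BJ)/def2-SVP, in the gas phase. Each other level named here is a single point on those geometries. What barrier does each level assign to this one saddle point? What reaction energy does each level assign to the step? And how far does each barrier lie from the value at the geometry's own level?

The setting, unless another is named: electronic energy, B3LYP-D3(BJ)/def2-SVP, the gas phase, with a barrier measured from the reactant at its lowest located minimum.

The reference for this step is a barrier that comes to 22.6 kcal/mol in electronic energy above the reactant at its lowest located minimum at B3LYP-D3(BJ)/def2-SVP in the gas phase. The first of the single points brings a barrier that comes to 23.5 kcal/mol in electronic energy above the reactant at its lowest located minimum at B3LYP/6-31G(d)//B3LYP-D3(BJ)/def2-SVP in the gas phase. The second of them brings a barrier that comes to 28.0 kcal/mol in electronic energy above the reactant at its lowest located minimum at M06-2X/6-311+G(d,p)//B3LYP-D3(BJ)/def2-SVP in the gas phase. The third brings a barrier that comes to 32.3 kcal/mol in electronic energy above the reactant at its lowest located minimum at ωB97X-D/def2-SVP//B3LYP-D3(BJ)/def2-SVP in the gas phase.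

Now the two sides of the arrow, with `N#Cc1ccc([C@@H]2C[C@H]3C=C[C@@H]2C=C3)cc1` on the left and `C=Cc1ccc(C#N)cc1` and `c1ccccc1` on the right. The geometry's own level assigns them a reaction energy that comes to -8.4 kcal/mol in electronic energy between the separate, relaxed molecules of the two sides at B3LYP-D3(BJ)/def2-SVP in the gas phase. The first single point brings a reaction energy that comes to -18.2 kcal/mol in electronic energy between the separate, relaxed molecules of the two sides at B3LYP/6-31G(d)//B3LYP-D3(BJ)/def2-SVP in the gas phase. The second brings a reaction energy that comes to -3.9 kcal/mol in electronic energy between the separate, relaxed molecules of the two sides at M06-2X/6-311+G(d,p)//B3LYP-D3(BJ)/def2-SVP in the gas phase. The third brings a reaction energy that comes to -0.3 kcal/mol in electronic energy between the separate, relaxed molecules of the two sides at ωB97X-D/def2-SVP//B3LYP-D3(BJ)/def2-SVP in the gas phase.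

That leaves the distance of each barrier from the reference, taken in the same order. For the first single point, with B3LYP-D3(BJ)/def2-SVP as the reference, B3LYP/6-31G(d)//B3LYP-D3(BJ)/def2-SVP moves the barrier, counted from the reactant at its lowest located minimum, by no more than 0.9 kcal/mol, in electronic energy in the gas phase: the two values count as about the same. For the second, with B3LYP-D3(BJ)/def2-SVP as the reference, M06-2X/6-311+G(d,p)//B3LYP-D3(BJ)/def2-SVP gives a barrier, counted from the reactant at its lowest located minimum, that is 5.4 kcal/mol higher, in electronic energy in the gas phase. For the third, with B3LYP-D3(BJ)/def2-SVP as the reference, ωB97X-D/def2-SVP//B3LYP-D3(BJ)/def2-SVP gives a barrier, counted from the reactant at its lowest located minimum, that is 9.7 kcal/mol higher, in electronic energy in the gas phase.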